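`[Pd+:2](<-[P:3](C)(C)C)([c:4]1ccc2n(c(=O)c(cn2)NC(=O)N2CCN(CC2)c2ccc(cc2)OC)c1)<-[OH:5][B-:6](O)([c:1]1ccc(cc1)F)O>>[Pd:2]([c:1]1ccc(cc1)F)([c:4]1ccc2ncc(c(n2c1)=O)NC(N1CCN(CC1)c1ccc(OC)cc1)=O)(<-[P:3](C)(C)C)<-[OH:5][B:6](O)O`

Reading this structure from its methoxy end, the path crosses a benzene ring to a piperazine, whose far nitrogen carries a urea carbonyl. The urea nitrogen-hydrogen then leads to a fused bicyclic pyridopyrimidinone with a ring carbonyl and a bridgehead nitrogen, and the ring carbon C4 of that system is bonded to Pd2. Pd2 also holds O5, a hydroxyl oxygen that links it to B6. Besides O5, B6 carries further hydroxyl groups and the fluorophenyl ring, which is the group that moves. The start has a formal positive charge on Pd2 and a formal negative charge on B6, and the end has neither. The step is the transmetalation of an aryl boronate to palladium. The phosphine is trimethylphosphine, bound through P3. Pd2-C1 forms and C1-B6 breaks. Behind both geometries and energies stands the neural network potential OrbMol v2. At the start C1 is bound to B6 and already reaches the fourth site on Pd2.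

How far does the fluorophenyl ring travel towards Pd2, and how far has it left boron at the transition state? Pd2-C1 passes from 2.31 Å at the start to 2.15 Å in the transition state and to 2.04 Å at the end. At the start C1-B6 is 1.66 Å, at the saddle point 2.01 Å. The angle Pd2-C1-B6 is 86° at the start and 76° in the transition state. Does the geometry at boron follow the departing ring? The total of the angles between the oxygens at B6 goes from 329° at the start to 342° at the saddle and to 360° at the end.

What arrangement do the atoms around Pd2 take up during the transfer? At the saddle point the four atoms on Pd2 pair off, C1 across from P3 and O5 across from C4. At the transition state the angle P3-Pd2-C1 is 179°, at the end 176°. Pd2-P3 passes from 2.22 Å through 2.28 Å at the saddle point to 2.35 Å. The potential imitates ωB97M-V with def2-TZVPD.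

What energy does the transfer demand, and where does it finish? Barriers count from the starting form, as gas-phase electronic energy. The step demands a climb of 12.6 kcal/mol to the saddle point. One starting conformer lies behind the barrier. The end minus the start comes to -0.8 kcal/mol, and the two count as level. This is a single step of the cycle, from a complex taken as already formed.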